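Note to self: this one saddle point, at three levels. Ring first: at the saddle point of `CO/[CH:4]=[CH:5]/[CH:1]=[CH2:2].O=[N+]([O-])[C:6]#[C:7]C(F)(F)F>>CO[C@H:4]1[CH:5]=[CH:1][CH2:2][C:6]([N+](=O)[O-])=[C:7]1C(F)(F)F` the reacting atoms form a ring of six atoms, in the order C2, C1, C5, C4, C7, C6. Reading the left side: C4 carries the methoxy group, C2 is a methylene end, and the chain C4, C5, C1, C2 has double bonds drawn at C5-C4 and C2-C1. In the other molecule C6 carries the nitro group, C7 carries the trifluoromethyl group, and the two carbons are joined by a triple bond. Two bonds form, C2-C6 and C4-C7. C1-C5 rises to a double bond, while C2-C1 and C5-C4 each drop to a single bond. C6-C7 is drawn double on the right. The product is a six-membered ring, and C4 is now a ring carbon that still carries the methoxy group.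

The step drawn here, read from left to right, is a Diels-Alder reaction with an alkyne as the dienophile.

The saddle point and the minima on both sides were optimised at B3LYP-D3(BJ)/def2-SVP, and every other level here is a single point on those geometries. Two things are open. How high is the barrier at the geometry's own level, and from which zero? And how far does the number differ once the level changes?

Energies are given in electronic energy at B3LYP-D3(BJ)/def2-SVP in the gas phase and a barrier is counted from the separated molecules, unless something else is named. For this step the calculation finds a barrier that comes to 0.4 kcal/mol above the separated molecules, in electronic energy at B3LYP-D3(BJ)/def2-SVP in the gas phase. The step as a whole carries a -80.3 kcal/mol reaction energy between the separate, relaxed molecules of the two sides, in electronic energy at B3LYP-D3(BJ)/def2-SVP in the gas phase.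

The complex of the two molecules is the other place to start counting. From that zero the step shows a barrier that comes to 6.1 kcal/mol above the complex of the two partners, in electronic energy at B3LYP-D3(BJ)/def2-SVP in the gas phase. Counted from the complex of the two partners the barrier in electronic energy at B3LYP-D3(BJ)/def2-SVP in the gas phase is 5.7 kcal/mol higher than counted from the separated molecules. One caution: in a basis of this size each partner borrows the other's basis functions once the two are close, which lowers the complex and the transition state by a few kcal/mol against the separated molecules (basis-set superposition).

Now to the other levels, beginning with M06-2X/6-31G(d). Here the step has a barrier that comes to 3.4 kcal/mol above the separated molecules, in electronic energy at M06-2X/6-31G(d)//B3LYP-D3(BJ)/def2-SVP in the gas phase. The whole step comes with a -85.7 kcal/mol reaction energy between the separate, relaxed molecules of the two sides, in electronic energy at M06-2X/6-31G(d)//B3LYP-D3(BJ)/def2-SVP in the gas phase. Set against B3LYP-D3(BJ)/def2-SVP, M06-2X/6-31G(d)//B3LYP-D3(BJ)/def2-SVP raises the barrier, counted from the separated molecules, by 3.0 kcal/mol; both barriers are in electronic energy in the gas phase.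

Next in line is M06-2X/def2-TZVP. The step now has a barrier that comes to 6.4 kcal/mol above the separated molecules, in electronic energy at M06-2X/def2-TZVP//B3LYP-D3(BJ)/def2-SVP in the gas phase. The whole step comes with a -77.8 kcal/mol reaction energy between the separate, relaxed molecules of the two sides, in electronic energy at M06-2X/def2-TZVP//B3LYP-D3(BJ)/def2-SVP in the gas phase. Set against B3LYP-D3(BJ)/def2-SVP, M06-2X/def2-TZVP//B3LYP-D3(BJ)/def2-SVP raises the barrier, counted from the separated molecules, by 6.0 kcal/mol; both barriers are in electronic energy in the gas phase.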